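`O=[C:5]=[CH:9]F.COC(OC)[CH:3]=[O:4]`

As drawn, two groups stand on or next to the reacting atoms: a fluorine on C9 and a dimethoxymethyl group on C3. C9 is the end carbon of the ketene and carries that fluorine and one hydrogen. C5 is the central carbon of the ketene, doubly bonded to C9 on one side and to its terminal oxygen on the other. C3 is the formyl carbon of the aldehyde and carries one hydrogen, and O4 is the formyl oxygen. The carbon attached to C3 bears two methoxy groups and a hydrogen.

The ketene is fluoroketene, `O=[C:5]=[CH:9]F`, and the aldehyde is dimethoxyacetaldehyde, `COC(OC)[CH:3]=[O:4]`. The reaction joins these two molecules in one drawn equation, `O=[C:5]=[CH:9]F.COC(OC)[CH:3]=[O:4]>>COC(OC)[C@H:3]1[C@@H:9](F)[C:5](=O)[O:4]1`.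

Two new bonds link the molecules. The new bond C9-C3 joins the end carbon of the ketene to the formyl carbon, and the new bond C5-O4 joins the central carbon of the ketene to the formyl oxygen. C9-C5 drops to a single bond, and C3-O4 drops to a single bond. No bond is drawn as breaking. The terminal oxygen on C5 keeps its double bond and becomes the carbonyl oxygen of the product.

The product, `COC(OC)[C@H:3]1[C@@H:9](F)[C:5](=O)[O:4]1`, is a lactone with a four-membered ring. Its ring runs from C3 to C9, on to C5, on to O4 and back to C3. C5 is the lactone carbonyl carbon, with O4 as the ring oxygen beside it. The fluorine stays on C9, next to the carbonyl carbon, and C9 keeps its hydrogen. The dimethoxymethyl group stays on C3, outside the ring, with both methoxy groups unchanged, and C3 keeps its hydrogen. The fluorine and the dimethoxymethyl group thus end up on neighbouring ring carbons. The drawing gives a defined configuration at C3 and at C9, the two stereocentres of the product.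

As drawn, this reaction is a [2+2] cycloaddition of a ketene with a carbonyl compound to a beta-lactone; a card of that class is counted over 36 such reactions that we have computed ourselves, each with a path that joins its two ends; all of them pair a monosubstituted ketene with an aliphatic aldehyde, and vary in the group on the ketene's end carbon and in the group that bears the formyl group. At ωB97M-V/def2-TZVP//B3LYP-D3(BJ)/def2-SVP in the gas phase, all energies are electronic; a barrier counts from the separated molecules. The card's barriers have a median of 17.1 kcal/mol; eight of ten lie between 11.7 kcal/mol and 22.3 kcal/mol. With each member left out in turn, the median of the others misses its barrier by 3.3 kcal/mol on the mean and comes within two kcal/mol for 44% of them. For this reaction the estimate, the median of the other members, is 17.2 kcal/mol. Calculated, the barrier is 11.4 kcal/mol. Among the card's barriers this one lies under the lower end of the span that holds eight of ten. At 5.8 kcal/mol too high, the estimate's miss is larger than the card's mean error of 3.3 kcal/mol. At the saddle point, for C9-C3 eight of ten of the card's reactions have 2.17 Å to 2.48 Å, the card estimates 2.29 Å, and the calculation gives 2.37 Å; for C5-O4 eight of ten of the card's reactions have 1.66 Å to 1.99 Å, the card estimates 1.88 Å, and the calculation gives 1.87 Å. As judged by how far its bonds have changed, the saddle point is early.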